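The question: for the step `C=C/[CH:5]=[N+:9](\C)[CH2-:6].C/[CH:7]=[CH:8]\C(F)(F)F>>C=C[C@@H:5]1[N:9](C)[CH2:6][C@H:7](C)[C@@H:8]1C(F)(F)F`, how high is the barrier, how long are the two forming bonds at the transition state, and where on the path does that transition state stand?

A forecaster answering blind could see the structures, the bonds that change, the level and the medium, and it could see no energy, length, bond order or charge from the calculation. The step drawn here, read from left to right, is a 1,3-dipolar cycloaddition of an azomethine ylide to an alkene. Partner A is `C=C/[CH:5]=[N+:9](/[CH2-:6])C`, which bears C5, C6 and N9, and partner B is `C/[CH:7]=[CH:8]\C(F)(F)F`, which bears C7 and C8. On partner A, C5 bears the vinyl group, N9 bears a methyl group and C6 is a bare methylene end. On partner B, C7 bears a methyl group and C8 bears the trifluoromethyl group. C5-C8 and C6-C7 form, and the product holds a ring of five atoms: C5, N9, C6, C7 and C8. C5-N9 drops to a single bond, and C8-C7 drops to a single bond.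

From the structures alone, the forecaster reasoned that C6 should carry the larger share of nucleophilic character. C5 was thought to be diluted by conjugation with the vinyl group. The forecaster argued that the trifluoromethyl group should make C7 the preferred site of attack, since bonding there would leave the developing negative charge next to that group on C8. It expected C6-C7 to be the more advanced forming bond and C5-C8 to lag, so it guessed a length for each with C5-C8 the longer. The forecaster judged the alkene only moderately activated, and it thought the cis methyl group would add some cost. Bringing two molecules together was expected to add a further penalty in free energy. From these costs the forecaster inferred one figure for the barrier. The forecaster reasoned that a strongly exothermic cycloaddition should have an early transition state.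

The energies come next, and energies are given in free energy (low modes after Grimme, 1 atm) at ωB97M-V/def2-TZVP//B3LYP-D3(BJ)/def2-SVP in the gas phase and a barrier is counted from the separated molecules, unless something else is named. The whole step carries a reaction energy that comes to -47.7 kcal/mol in free energy (low modes after Grimme, 1 atm) between the separate, relaxed molecules of the two sides at ωB97M-V/def2-TZVP//B3LYP-D3(BJ)/def2-SVP in the gas phase. For the climb to the saddle point, one set of structures, the saddle point and the minima on both sides as optimised at B3LYP-D3(BJ)/def2-SVP, gives a barrier in free energy (low modes after Grimme, 1 atm) above the separated molecules in the gas phase of 8.7 kcal/mol at B3LYP-D3(BJ)/def2-SVP, 17.9 kcal/mol at B3LYP/6-31G(d), 10.9 kcal/mol at M06-2X/6-311+G(d,p), 9.1 kcal/mol at M06-2X/6-31G(d) and 12.7 kcal/mol at ωB97M-V/def2-TZVP. The blind forecast of 25.0 kcal/mol for the barrier in free energy (low modes after Grimme, 1 atm) above the separated molecules at ωB97M-V/def2-TZVP//B3LYP-D3(BJ)/def2-SVP in the gas phase came out 12.3 kcal/mol too high.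

Then the geometry. Along the path the bonds change in one stage, through a saddle point with a single imaginary frequency of 226i cm-1. The optimised structure has a C5-C8 distance of 2.66 Å at the transition state. The forecast of 2.40 Å for C5-C8 came out 0.26 Å too short. At the other pair of reacting carbons, the same structure has a C6-C7 distance of 2.37 Å. The forecast of 2.18 Å for C6-C7 came out 0.19 Å too short. The ring closes with a C5-C8 distance of 1.59 Å at the product end of the path and a C6-C7 distance of 1.56 Å.

Turning to the frontier orbitals of the two partners, the gap from the HOMO of partner A to the LUMO of partner B at B3LYP-D3(BJ)/def2-SVP, 3.5 eV, is smaller than the gap from the HOMO of partner B to the LUMO of partner A at B3LYP-D3(BJ)/def2-SVP, 6.9 eV. For the electron count at the saddle point, charges are IAO charges and bond orders are Wiberg bond orders in the IAO basis, at B3LYP-D3(BJ)/def2-SVP. Between the partners, partner A has given up 0.18 e of charge at the transition state, and partner B has taken up 0.18 e of charge at the transition state. As for the cost of deforming the two partners, the electronic distortion energy of partner B at B3LYP-D3(BJ)/def2-SVP in the gas phase, 5.6 kcal/mol, is larger than that of partner A, 4.3 kcal/mol. Against that cost stands an electronic interaction energy of -17.1 kcal/mol between the two distorted partners at the transition state at B3LYP-D3(BJ)/def2-SVP in the gas phase.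

What remains is the position of the saddle point on the path. Its forming bonds carry a C5-C8 bond order of 0.16 at the transition state and a C6-C7 bond order of 0.27. The bonds around them show a C5-N9 bond order of 1.31, a C8-C7 bond order of 1.61 and an N9-C6 bond order of 1.31. How far have the forming bonds come? C5-C8 stands at 14% of its change in bond order, and C6-C7 stands at 24% of its change in bond order. The two forming bonds have made 19% of their change in bond order on average. The blind forecast that the transition state would be early holds: this is an early transition state.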